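Student: Which groups sit at the reacting atoms of this step, and which bonds change?

Tutor: Let us read the groups off the drawing. In `C/[N:5]=[C:8](\C)[O:6][C:1](=O)c1ccncc1>>C[N:5]([C:8](C)=[O:6])[C:1](=O)c1ccncc1`, N5 carries a methyl group, C8 carries a methyl group, and C1 carries a carbonyl oxygen and a pyridine ring.

The step drawn here, read from left to right, is a Mumm rearrangement.

The pyridine ring is six-membered, with one ring nitrogen, and it is attached through the carbon opposite that nitrogen.

Take the reactant on the left. N5 is double-bonded to C8 and has no bond to C1. C8 is joined to its methyl group, to N5 and to O6. O6 is the single link between C8 and C1. C1 has a double bond to its carbonyl oxygen and a single bond to O6.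

Now take the product on the right. N5 is bonded to three carbons: its methyl carbon, C8 and C1. C8 is the carbon of an acetyl group, with O6 as its carbonyl oxygen. C1 is a carbonyl carbon joined to N5 and the ring. The new bond on the product side is N5-C1, and O6-C1 is gone. C8-O6 rises to a double bond, and C8-N5 drops to a single bond.

A reaction energy is the difference between the reactant and the product, each at its lowest located minimum; only the level of the energy changes: the geometries are those of B3LYP-D3(BJ)/def2-SVP; the comparison is of electronic energies in the gas phase.

At B3LYP-D3(BJ)/def2-SVP this step's reaction energy is -16.1 kcal/mol; at B3LYP-D3(BJ)/def2-TZVP it is -14.6 kcal/mol; the shift is +1.5 kcal/mol.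

For this class (147 counted steps), the median shift is +2.1 kcal/mol and eight of ten fall between +1.2 kcal/mol and +2.8 kcal/mol; this step is among those counted and lies inside that span.

Given a further step of the class, the estimate of the reaction energy at B3LYP-D3(BJ)/def2-TZVP is the value at B3LYP-D3(BJ)/def2-SVP plus 2.1 kcal/mol; the margin is 0.9 kcal/mol (how far the span above reaches from its median); what the margin covers is the shift's spread among the counted steps, not the error of either level.

For this step the rule yields -16.1 kcal/mol plus 2.1 kcal/mol, that is -14.0 kcal/mol; the calculation at B3LYP-D3(BJ)/def2-TZVP has -14.6 kcal/mol; 0.6 kcal/mol apart, inside the margin.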